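What happens in this step, and how high is its barrier in two kinds of calculation?

Let us start with the structures as drawn: `COC(OC)[C:8](=[CH2:2])[CH2:3][O:6][C:1](C)=[S:4]>>COC(OC)[C:8]([CH2:2][S:4][C:1](C)=[O:6])=[CH2:3]`. C1 bears a methyl group, a double bond to S4 and a single bond to O6. O6 is joined to the methylene carbon C3, and C3 is joined to C8. C8 bears a dimethoxymethyl group and a double bond to the terminal methylene carbon C2.

The step drawn here, read from left to right, is a concerted [3,3] rearrangement of an O-allylic thiono compound to the S-allylic thiolo compound.

Now for the bonds, one by one. S4-C2 forms and O6-C3 breaks. S4-C1 drops to a single bond, and C1-O6 rises to a double bond. C8-C2 drops to a single bond, and C3-C8 rises to a double bond. At the saddle point the reacting atoms form a ring of six atoms, in a chair. What is new in the product is a carbonyl group at C1 and a sulfur atom bridging C1 and C2, with C3 as the terminal methylene carbon on C8.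

On geometries from B3LYP-D3(BJ)/def2-SVP throughout: electronic energies in the gas phase, with barriers from the reactant at its lowest located minimum. The barrier of this step: 34.2 kcal/mol at M06-2X/def2-TZVP; 33.0 kcal/mol at ωB97M-V/def2-TZVP; the move, -1.2 kcal/mol. In its class, 201 steps computed alike, the same change comes to -1.1 kcal/mol in the median and to between -1.5 kcal/mol and -0.6 kcal/mol in eight of ten: this step lies inside that span. For a next step computed alike expect the barrier at ωB97M-V/def2-TZVP within 0.5 kcal/mol of its barrier at M06-2X/def2-TZVP plus the class's median: in the class itself that held for eight of ten or more of the steps. If nothing is added, this step's barrier at M06-2X/def2-TZVP is 1.2 kcal/mol off the one at ωB97M-V/def2-TZVP; adding the median gives 33.1 kcal/mol and leaves 0.1 kcal/mol: within the allowance. None of the 201 steps counted is this step.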